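The ring of atoms in which the bonds change is assembled from the two molecules of this reaction: `[CH2:1]=[N+:3]=[N-:2].C[C:4](C=O)=[CH2:9]>>C[C@@:4]1(C=O)[N:2]=[N:3][CH2:1][CH2:9]1`. At the transition state the reacting atoms form a ring of five atoms: C1, N3 and N2 from one molecule, C4 and C9 from the other.

What does the first molecule bring? `[CH2:1]=[N+:3]=[N-:2]` is a chain of three heavy atoms, with C1 at one end, N3 in the centre and N2 at the other end. N3 bears a formal positive charge and N2 a formal negative charge. Both ends of the chain take up a new bond, and N3 takes up none.

What does the second molecule bring? In `[CH2:9]=[C:4](C)C=O`, C4 and C9 are joined by a double bond. C9 is a methylene end, carrying hydrogens alone, while C4 carries a methyl group and an aldehyde group. The aldehyde group keeps its carbon-oxygen double bond in the product as drawn, and the methyl group stays on C4.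

Which end meets which? The labels give the answer: C1-C9 forms and N2-C4 forms. The two methylene carbons become neighbours, and the terminal nitrogen joins the carbon that carries the two groups.

What becomes of the multiple bonds? C1-N3 drops to a single bond and C9-C4 drops to a single bond. N3-N2 is drawn as a double bond on both sides of the arrow, and the formal charges on N2 and N3 are absent from the product.

What stands at the end? The ring of `C[C@:4]1(C=O)[CH2:9][CH2:1][N:3]=[N:2]1` has five atoms, running from C4 through N2, N3, C1 and C9 back to C4. C4 now holds four different neighbours, a methyl group, an aldehyde group, N2 and C9, and is a stereocentre as drawn. All of these changes belong to the same step, which passes through a single saddle point.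

Each number in a solvent rests on single points at the gas-phase geometries, in electronic energy at B3LYP-D3(BJ)/def2-SVP, and is set against the gas phase; the barrier is counted from the complex of the two partners; up to 0.5 kcal/mol counts as about the same.

The calculation finds a barrier of 11.0 kcal/mol in the gas phase for this step.

Acetonitrile lowers the barrier by 2.8 kcal/mol in the conductor-like model and lowers it by 2.9 kcal/mol in SMD.

Toluene lowers the barrier by 1.4 kcal/mol in the conductor-like model and lowers it by 1.6 kcal/mol in SMD.

Acetonitrile leaves the barrier 1.4 kcal/mol below where toluene leaves it, both in the conductor-like model.

By charge is meant the IAO charge.

The labelled atoms are C1 and C9, the two methylene carbons as drawn, N2 and N3 of the nitrogen pair, and C4, the carbon with the two groups; at them C1-C9 and N2-C4 form, while C1-N3 and C9-C4 each drop to a single bond.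

The labelled atoms bear 0.24 e less charge, whatever its sign, at the transition state than at the reactant end of the path.

In every 100 steps computed alike whose labelled atoms bear over 0.10 e less charge, signs aside, at the transition state, acetonitrile in the conductor-like model lowers the barrier in 31, raises it in 33 and leaves it about the same in 36: this step belongs to the 31 with the lower barrier; in SMD acetonitrile lowers this step's barrier.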